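`Fc1c(F)c(F)c([C:5]([CH:6]=[C:2]=[O:9])=[O:10])c(F)c1F.C[C:7]#[C:3]C`

Question: how high is the barrier of this step, and how does that number vary with the kind of energy and the level of theory?

C5 is a carbonyl carbon that carries O10 and the pentafluorophenyl ring, C6 beside it bears one hydrogen, and C2 is the ketene carbon double-bonded to O9. Each alkyne carbon, C7 and C3, carries a methyl group. The reaction as drawn is `Fc1c(F)c(F)c([C:5]([CH:6]=[C:2]=[O:9])=[O:10])c(F)c1F.C[C:7]#[C:3]C>>C[c:7]1[o:10][c:5](-c2c(F)c(F)c(F)c(F)c2F)[cH:6][c:2](=[O:9])[c:3]1C`. As drawn, from left to right, this step is a [4+2] cycloaddition of an alpha-oxoketene with an alkyne to a 4H-pyran-4-one. The new bonds are O10-C7 and C2-C3, and they close a ring.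

From these structures the forecaster reasoned that C2 would be electrophilic and O10 nucleophilic. The forecaster thought the pentafluorophenyl group would weaken O10 as a donor. It expected the same group to help the carbon-carbon bond form by making C2 more electrophilic. The alkyne with only its methyl groups should bring no activation. The forecaster judged that the ketene carbon would bend readily. For the reaction energy, the forecaster reasoned that pi bonds would be traded for two sigma bonds. It expected relief of the cumulene and a planar conjugated ring to push the energy release further.

The calculation now takes over. What follows is electronic energy at ωB97M-V/def2-TZVP on geometries from B3LYP-D3(BJ)/def2-SVP in the gas phase wherever nothing else is named, with each barrier counted from the separated molecules. The saddle point stands at a barrier in electronic energy above the separated molecules at ωB97M-V/def2-TZVP//B3LYP-D3(BJ)/def2-SVP in the gas phase that comes to 18.9 kcal/mol. On that height, the blind forecast of 22.0 kcal/mol for the barrier in electronic energy above the separated molecules at ωB97M-V/def2-TZVP//B3LYP-D3(BJ)/def2-SVP in the gas phase lies 3.1 kcal/mol over the calculated value.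

Now the kinds of energy, taken in turn. The first correction gives a barrier in electronic energy with zero-point energy above the separated molecules at ωB97M-V/def2-TZVP//B3LYP-D3(BJ)/def2-SVP in the gas phase that comes to 20.0 kcal/mol. The next entry is a barrier in enthalpy above the separated molecules at ωB97M-V/def2-TZVP//B3LYP-D3(BJ)/def2-SVP in the gas phase that comes to 19.3 kcal/mol. Then comes a barrier in free energy (harmonic, 1 atm) above the separated molecules at ωB97M-V/def2-TZVP//B3LYP-D3(BJ)/def2-SVP in the gas phase that comes to 32.2 kcal/mol. The treatment of the low modes gives a barrier in free energy (low modes after Grimme, 1 atm) above the separated molecules at ωB97M-V/def2-TZVP//B3LYP-D3(BJ)/def2-SVP in the gas phase that comes to 32.6 kcal/mol.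

A standard state names the concentration or pressure to which every species in a free energy is referred, and for dissolved species that reference is a fixed molar concentration. That reference brings a barrier in free energy (harmonic, 1 M) above the separated molecules at ωB97M-V/def2-TZVP//B3LYP-D3(BJ)/def2-SVP in the gas phase that comes to 30.4 kcal/mol. Beside it stands a barrier in free energy (low modes after Grimme, 1 M) above the separated molecules at ωB97M-V/def2-TZVP//B3LYP-D3(BJ)/def2-SVP in the gas phase that comes to 30.7 kcal/mol.

Turning to the level of theory, keeping the structures of the saddle point and of the minima on both sides as B3LYP-D3(BJ)/def2-SVP gave them, the barrier in electronic energy above the separated molecules in the gas phase is 11.8 kcal/mol at B3LYP-D3(BJ)/def2-SVP, 20.1 kcal/mol at M06-2X/def2-TZVP, 16.3 kcal/mol at ωB97X-D/def2-SVP, 19.2 kcal/mol at ωB97X-D/def2-TZVP and 18.9 kcal/mol at ωB97M-V/def2-TZVP. Each entry can also be held against the level that produced the geometries. Set against B3LYP-D3(BJ)/def2-SVP, M06-2X/def2-TZVP//B3LYP-D3(BJ)/def2-SVP raises the barrier, counted from the separated molecules, by 8.3 kcal/mol, both in electronic energy in the gas phase. Set against B3LYP-D3(BJ)/def2-SVP, ωB97X-D/def2-SVP//B3LYP-D3(BJ)/def2-SVP raises the barrier, counted from the separated molecules, by 4.5 kcal/mol, both in electronic energy in the gas phase. Set against B3LYP-D3(BJ)/def2-SVP, ωB97X-D/def2-TZVP//B3LYP-D3(BJ)/def2-SVP raises the barrier, counted from the separated molecules, by 7.4 kcal/mol, both in electronic energy in the gas phase.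

The last question is where the step leads. The path ends at a reaction energy in electronic energy between the minima at the two ends of the path at ωB97M-V/def2-TZVP//B3LYP-D3(BJ)/def2-SVP in the gas phase that comes to -51.9 kcal/mol. The same path shows a reaction energy in electronic energy between the minima at the two ends of the path at B3LYP-D3(BJ)/def2-SVP in the gas phase that comes to -54.6 kcal/mol. The step also has a reaction energy in electronic energy between the separate, relaxed molecules of the two sides at ωB97M-V/def2-TZVP//B3LYP-D3(BJ)/def2-SVP in the gas phase that comes to -56.6 kcal/mol. The blind forecast of -52.0 kcal/mol for the reaction energy in electronic energy between the separate, relaxed molecules of the two sides at ωB97M-V/def2-TZVP//B3LYP-D3(BJ)/def2-SVP in the gas phase lies 4.6 kcal/mol over the calculated value.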